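`C[S@:1](=[O:7])[C:9](C)(C)[CH:4](C(F)F)C(F)F`

I start with the atoms. S1 carries a methyl group, O7 and C9. C9 carries two methyl groups and is bonded to C4. C4 carries two difluoromethyl groups and H4. The hydrogen sits on the carbon next to the one that holds sulfur.

I write the step down as drawn: `C[S@:1](=[O:7])[C:9](C)(C)[CH:4](C(F)F)C(F)F>>C[S:1][OH:7].C[C:9](C)=[C:4](C(F)F)C(F)F`. The step drawn here, read from left to right, is a sulfoxide syn elimination.

Now I read the changes off the drawing. The H4-C4 bond breaks. The C9-S1 bond breaks. The H4-O7 bond forms. C4-C9 rises to a double bond, and S1-O7 drops to a single bond. Two molecules come out of this. One holds the methyl group, sulfur, oxygen and the transferred hydrogen. The other holds the new carbon-carbon double bond and all four carbon substituents.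

Next, the geometry. I take the saddle point and the minima on both sides from B3LYP-D3(BJ)/def2-SVP. Every other level here is a single point on those structures.

I have three open questions. How high is the barrier at the geometry's own level? What does each of the other levels give? How large is each shift against the geometry's own level?

Here the level is B3LYP-D3(BJ)/def2-SVP in the gas phase, energies are told in electronic energy and a barrier is measured from the reactant at its lowest located minimum, save where something else is named.

I begin at the geometry's own level, with a 17.9 kcal/mol barrier at B3LYP-D3(BJ)/def2-SVP in the gas phase, in electronic energy, above the reactant at its lowest located minimum. Now I change the basis set and have a 23.5 kcal/mol barrier at B3LYP-D3(BJ)/def2-TZVP//B3LYP-D3(BJ)/def2-SVP in the gas phase, in electronic energy, above the reactant at its lowest located minimum. The next functional brings a 19.5 kcal/mol barrier at PBE0-D3(BJ)/def2-SVP//B3LYP-D3(BJ)/def2-SVP in the gas phase, in electronic energy, above the reactant at its lowest located minimum. Then comes a 25.3 kcal/mol barrier at M06-2X/6-31G(d)//B3LYP-D3(BJ)/def2-SVP in the gas phase, in electronic energy, above the reactant at its lowest located minimum. For the last level I write down a 28.5 kcal/mol barrier at ωB97M-V/def2-TZVP//B3LYP-D3(BJ)/def2-SVP in the gas phase, in electronic energy, above the reactant at its lowest located minimum.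

Now I turn to the far end of the step, the two separate products. I take the levels in the same order. The geometry's own level gives a reaction energy of 13.1 kcal/mol at B3LYP-D3(BJ)/def2-SVP in the gas phase, in electronic energy, between the separate, relaxed molecules of the two sides. With the basis set changed, I have a reaction energy of 14.2 kcal/mol at B3LYP-D3(BJ)/def2-TZVP//B3LYP-D3(BJ)/def2-SVP in the gas phase, in electronic energy, between the separate, relaxed molecules of the two sides. The next functional brings a reaction energy of 16.9 kcal/mol at PBE0-D3(BJ)/def2-SVP//B3LYP-D3(BJ)/def2-SVP in the gas phase, in electronic energy, between the separate, relaxed molecules of the two sides. Then comes a reaction energy of 15.4 kcal/mol at M06-2X/6-31G(d)//B3LYP-D3(BJ)/def2-SVP in the gas phase, in electronic energy, between the separate, relaxed molecules of the two sides. The last level gives a reaction energy of 16.8 kcal/mol at ωB97M-V/def2-TZVP//B3LYP-D3(BJ)/def2-SVP in the gas phase, in electronic energy, between the separate, relaxed molecules of the two sides.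

Back to the barrier, for the shifts, in that order again. I begin with the basis set: going from B3LYP-D3(BJ)/def2-SVP to B3LYP-D3(BJ)/def2-TZVP//B3LYP-D3(BJ)/def2-SVP, in electronic energy in the gas phase, raises the barrier, counted from the reactant at its lowest located minimum, by 5.6 kcal/mol. On to the next functional: going from B3LYP-D3(BJ)/def2-SVP to PBE0-D3(BJ)/def2-SVP//B3LYP-D3(BJ)/def2-SVP, in electronic energy in the gas phase, raises the barrier, counted from the reactant at its lowest located minimum, by 1.6 kcal/mol. Then the one after it: going from B3LYP-D3(BJ)/def2-SVP to M06-2X/6-31G(d)//B3LYP-D3(BJ)/def2-SVP, in electronic energy in the gas phase, raises the barrier, counted from the reactant at its lowest located minimum, by 7.4 kcal/mol. And for the last level, going from B3LYP-D3(BJ)/def2-SVP to ωB97M-V/def2-TZVP//B3LYP-D3(BJ)/def2-SVP, in electronic energy in the gas phase, raises the barrier, counted from the reactant at its lowest located minimum, by 10.6 kcal/mol.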